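The question: which bonds change between the labelled atoms in `C[C:5](=[O:6])[CH:10]=[C:1]=[O:9].C[C:2](c1ccccc1F)=[O:7]>>C[C:5]1=[CH:10][C:1](=[O:9])[O:7][C@:2](C)(c2ccccc2F)[O:6]1`, and what barrier does this step have?

In the oxoketene, C5 carries a methyl group and the ketone oxygen O6. C10, which bears one hydrogen, links C5 to the ketene carbon C1, and C1 bears O9. In the other molecule, C2 is the carbonyl carbon of a ketone: it bears O7, a methyl group and a phenyl ring with fluorine on the ring carbon next to the point of attachment.

As drawn, from left to right, this step is a [4+2] cycloaddition of an alpha-oxoketene with a carbonyl compound to a 1,3-dioxin-4-one.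

The reacting chain of the oxoketene runs O6, C5, C10, C1, and the reacting unit of the ketone is its carbonyl group, C2 and O7. Two bonds form. O6-C2 joins the ketone oxygen of the oxoketene to the carbonyl carbon of the other molecule, and C1-O7 joins the ketene carbon to the carbonyl oxygen of the other molecule. No bond breaks. O6-C5 drops to a single bond, C10-C1 drops to a single bond, and C2-O7 drops to a single bond. C5-C10 rises to a double bond. O9 is drawn doubly bound to C1 on both sides of the arrow.

The two new bonds close a ring of six atoms. C2 is now a ring carbon and a stereocentre, with two oxygens, the methyl group and the fluorinated phenyl ring on it. C1 is now the carbonyl carbon of a cyclic ester, and C5 keeps its methyl group and now bears O6 as a ring oxygen.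

Both barriers are electronic energies in the gas phase, counted from the complex of the two partners, on geometries from B3LYP-D3(BJ)/def2-SVP. A complex of the two molecules lies 9.9 kcal/mol below them at B3LYP-D3(BJ)/def2-SVP, and the saddle point 1.3 kcal/mol below them: counted from the separated molecules the barrier would be negative, so the barriers here count from the complex. The depth of the complex is no sharp number here: in a double-zeta basis close partners borrow each other's basis functions, and that lowers both the complex and the transition state by a few kcal/mol against the separated molecules. Between B3LYP-D3(BJ)/def2-SVP and B3LYP-D3(BJ)/def2-TZVP this step's barrier moves by +2.0 kcal/mol: from 8.6 kcal/mol to 10.6 kcal/mol. That move has a median of +1.7 kcal/mol in its class (248 steps computed alike) and runs from +0.8 kcal/mol to +2.4 kcal/mol in eight of ten: this step lies inside that span. The barrier at B3LYP-D3(BJ)/def2-SVP with the class's median added came within 0.9 kcal/mol of the barrier at B3LYP-D3(BJ)/def2-TZVP in eight of ten or more of these steps: allow for as much on a next step of the class. On this step itself 8.6 kcal/mol with the median added gives 10.3 kcal/mol, 0.3 kcal/mol from the 10.6 kcal/mol at B3LYP-D3(BJ)/def2-TZVP: within that allowance; with nothing added the two barriers lie 2.0 kcal/mol apart; this step is itself among the 248 steps counted.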